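In `CC[S:3][O:7][CH2:1][C:4]#[C:2]c1ccccc1>>CC[S@@:3](=[O:7])[C:2](c1ccccc1)=[C:4]=[CH2:1]`, the sulfur S3 of the reactant carries an ethyl group and is singly bonded to O7, and O7 sits on the methylene carbon C1. C1 is joined to the alkyne carbon C4, and the triple bond runs from C4 to C2, whose one further substituent is a phenyl group. The reacting atoms lie in an open sequence: S3, O7, C1, C4, C2. In the step as drawn, the two ends of that sequence become bonded: C2-S3 forms and C1-O7 breaks in the same step, and at the transition state the five atoms make up a ring of five. In the product, O7-S3 rises to a double bond, and along the carbon chain C4-C1 rises to a double bond and C2-C4 drops to a double bond, which leaves C4 with two double bonds, C1 as a terminal methylene, and C2 bearing sulfur beside its phenyl group.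

As drawn, this reaction is a [2,3]-sigmatropic rearrangement of a propargylic sulfenate to an allenyl sulfoxide; a card (the numbers of one class's reactions, counted together) of that class is counted over 35 such reactions that we have computed ourselves; these reactions all start from a propargylic methanesulfenate with a group on the alkyne's end carbon or the carbon that bears oxygen, or a propargylic sulfenate with a group on the alkyne's end carbon and a CH2 group on sulfur. Electronic energies throughout, at ωB97M-V/def2-TZVP//B3LYP-D3(BJ)/def2-SVP in the gas phase; barriers are measured from the minimum at the reactant end of the path. The card's barriers have a median of 22.0 kcal/mol; eight of ten lie between 15.6 kcal/mol and 23.9 kcal/mol. Estimating each member by the median of all the others gives a mean absolute error of 1.9 kcal/mol, and 74% of the members come out within two kcal/mol. For this reaction the estimate, the median of the other members, is 22.0 kcal/mol. Calculated, this reaction's barrier is 22.9 kcal/mol. Against the card's middle eight tenths this barrier lies inside the span. The estimate missed by 0.9 kcal/mol, too low; that is smaller than the card's mean error of 1.9 kcal/mol. At the saddle point, C2-S3 spans 2.08 Å to 2.57 Å over the card's middle eight tenths, is estimated at 2.31 Å and calculated at 2.31 Å; C1-O7 spans 1.77 Å to 1.97 Å over the card's middle eight tenths, is estimated at 1.93 Å and calculated at 1.86 Å.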